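The step is drawn as `CCC(=O)c1cc[c:6]([N:2]=[N+:8]=[N-:4])[n:7]c1>>CCC(=O)c1cc[c:6]2[n:2][n:8][n:4][n:7]2c1`. As drawn, from left to right, this step is an azide-tetrazole ring closure. In the reactant `CCC(=O)c1cc[c:6]([N:2]=[N+:8]=[N-:4])[n:7]c1`, a pyridine ring carries an azide group on C6, the carbon bonded to the ring nitrogen N7. The azide is a chain of three nitrogens: N2 is bonded to C6, N8 in the middle bears a formal positive charge, and N4 at the end bears a formal negative charge. A propanoyl group stands on the ring carbon para to C6, with one ring carbon between it and N7. N7 has two ring bonds and carries no substituent. The terminal nitrogen of the chain and the ring nitrogen are the atoms that join: the N7-N4 bond forms, and it is the one new bond of the step. C6-N2 gains double-bond character. The product `CCC(=O)c1cc[c:6]2[n:2][n:8][n:4][n:7]2c1` carries no formal charges. It has a five-membered ring of C6, N2, N8, N4 and N7, four nitrogens and one carbon, which shares C6 and N7 with the six-membered ring. Every barrier here is an electronic energy at B3LYP-D3(BJ)/def2-SVP; a solvent model enters by single points alone, on the geometries optimised in the gas phase; each barrier stands above the reactant at its lowest located minimum. This step's barrier stands at 20.7 kcal/mol in the gas phase and at 20.1 kcal/mol in a conductor-like polarizable continuum model of toluene: a change of -0.6 kcal/mol. Across the 414 steps counted in this class, this change of medium moves the barrier by -0.6 kcal/mol in the median; -0.9 kcal/mol to -0.2 kcal/mol covers eight of ten steps; this step is one of the counted; it lies within that span. Where a further step of this class comes in, the class's rule gives that step's barrier in the conductor-like model of toluene as the one in the gas phase less 0.6 kcal/mol, in most cases within 0.4 kcal/mol (so far does the span reach from its median); the margin speaks of the shift alone and leaves open whether the continuum model is right; with 0.4 kcal/mol of margin on 0.6 kcal/mol, eight cases of ten share the sign of the shift, while its size runs from -0.9 kcal/mol to -0.2 kcal/mol. For the step at hand, 20.7 kcal/mol less 0.6 kcal/mol gives 20.1 kcal/mol, the very value computed in the conductor-like model of toluene, to the tenth; without the 0.6 kcal/mol of the rule the gap is 0.6 kcal/mol.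

How often such an estimate holds was counted on some computed cases of the class; for further cases it may hold less often.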